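Two reactions: the fluoro member `COC(=O)[C:6]1=[C:4](F)[N:1](C)[C:9](=[O:5])[C:10]1=[O:8]>>COC(=O)[C:6](/[C:4](F)=[N:1]/C)=[C:10]=[O:8].[C-:9]#[O+:5]` and the chloro member `COC(=O)[C:6]1=[C:4](Cl)[N:1](C)[C:9](=[O:5])[C:10]1=[O:8]>>COC(=O)[C:6](/[C:4](Cl)=[N:1]/C)=[C:10]=[O:8].[C-:9]#[O+:5]`.

As drawn, from left to right, either reaction is a loss of carbon monoxide from a pyrrole-2,3-dione to an imidoylketene.

In the fluoro member and the chloro member alike, the starting core is a five-membered ring of one nitrogen and four carbons, with two carbonyl groups side by side. Reading the labels, N1 carries a methyl group and is bonded to C9 and C4. C9 bears O5, C10 bears O8, and C6 bears the methyl ester and is double-bonded to C4. Two ring bonds break in both reactions: N1-C9 and C9-C10. C9 and O5 leave the ring as carbon monoxide. In the opened piece, N1-C4 rises to a double bond, C6-C4 drops to a single bond, and C10-C6 rises to a double bond; in the carbon monoxide, C9-O5 rises to a triple bond. The one group that changes sits on C4: fluorine in the fluoro member, chlorine in the chloro member. As drawn, C4 neither gains nor loses a bond, though its bonds to N1 and C6 change order, and it stands next to N1, an atom that loses a bond. The products are carbon monoxide and an open-chain imidoylketene, in which C6 is joined to the ester, to C4 and to C10, with C10 still carrying O8.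

Two barriers that lie 1.0 kcal/mol or less apart count as too close to call; both members' barriers are counted from the reactant at its lowest located minimum; the level and the medium stay the same throughout: B3LYP-D3(BJ)/def2-SVP, in the gas phase; both kinds of energy are asked on one set of geometries, optimised at B3LYP-D3(BJ)/def2-SVP, with the harmonic frequencies from there; the zero-point-corrected energy is the electronic energy plus the zero-point energy of the harmonic vibrations.

The barriers in electronic energy are 38.6 kcal/mol for the fluoro member and 41.3 kcal/mol for the chloro member: the two lie 2.7 kcal/mol apart, and the fluoro member has the lower barrier.

The fluoro member's barrier stands at 35.4 kcal/mol and the chloro member's at 38.0 kcal/mol in the zero-point-corrected energy: the two lie 2.6 kcal/mol apart, and the fluoro member has the lower barrier.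

Going from electronic energy to the zero-point-corrected energy, the barrier of the fluoro member moves by -3.2 kcal/mol, that of the chloro member by -3.3 kcal/mol; the gap, the chloro member's barrier less the fluoro member's, goes from +2.7 kcal/mol to +2.6 kcal/mol: a move of 0.1 kcal/mol.

Over 202 counted pairs, made of 139 reactions of this class, 3.4 kcal/mol is the median size of a barrier's move and 0.1 kcal/mol that of a gap's; eight of ten gaps move by 0.2 kcal/mol or less; the order that is called in electronic energy, in 139 pairs, stands in the zero-point-corrected energy in 138, is turned round in none and is too close to call in 1; the count holds this pair too.

If a further pair of this class is in question, take the gap in electronic energy as the estimate of the gap in the zero-point-corrected energy, usually to within 0.2 kcal/mol; a single barrier is another matter: its median move, 3.4 kcal/mol, is at least twice the gap's, 0.1 kcal/mol; these numbers leave aside how near the harmonic treatment comes to the truth.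

For this pair the gap's move is 0.1 kcal/mol: within the 0.2 kcal/mol of eight in ten; the order of the two holds, with the fluoro member the lower in electronic energy as in the zero-point-corrected energy.

How often such an estimate holds was counted on some computed cases of the class; for further cases it may hold less often.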